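Two bonds have to be made in `O=[C:9]=[C:6](F)F.Fc1ccccc1C[C:7]#[CH:8]>>O=[C:9]1[C:6](F)(F)[C:7](Cc2ccccc2F)=[CH:8]1`: C6-C7 and C9-C8. Nothing drawn has to break outright. C6-C9 drops to a single bond. C7-C8 is drawn triple on the left and double on the right.

I read the atoms off the structures. C6 carries two fluorine atoms, and C9 carries the oxygen. C7 carries the methylene group with the fluorinated ring, and C8 is the alkyne end with its hydrogen. The product has a four-membered ring of C6, C7, C8 and C9.

The step drawn here, read from left to right, is a [2+2] cycloaddition of a ketene with an alkyne to a cyclobutenone.

Now the levels. The saddle point and the minima on both sides were optimised at B3LYP-D3(BJ)/def2-SVP in the gas phase. Every other level is a single point on those structures. So I have two questions. How high is the saddle point above the complex of the two partners? How far does that number differ from level to level?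

I settle the convention now: energies are given in electronic energy at B3LYP-D3(BJ)/def2-SVP in the gas phase and a barrier is counted from the complex of the two partners, unless something else is named.

I take the shifts one at a time, one functional after another, one basis set after another. I start here: from B3LYP-D3(BJ)/def2-SVP to M06-2X/6-31G(d)//B3LYP-D3(BJ)/def2-SVP the barrier, counted from the complex of the two partners, rises by 1.1 kcal/mol; both barriers are in electronic energy in the gas phase.

Same functional, other basis set: from B3LYP-D3(BJ)/def2-SVP to M06-2X/def2-TZVP//B3LYP-D3(BJ)/def2-SVP the barrier, counted from the complex of the two partners, rises by 2.3 kcal/mol; both barriers are in electronic energy in the gas phase.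

Now I change the functional: from B3LYP-D3(BJ)/def2-SVP to PBE0-D3(BJ)/def2-TZVP//B3LYP-D3(BJ)/def2-SVP the barrier, counted from the complex of the two partners, falls by 3.7 kcal/mol; both barriers are in electronic energy in the gas phase.

Another functional, with its first basis set: from B3LYP-D3(BJ)/def2-SVP to ωB97X-D/6-311+G(d,p)//B3LYP-D3(BJ)/def2-SVP the barrier, counted from the complex of the two partners, rises by 1.9 kcal/mol; both barriers are in electronic energy in the gas phase.

And its second basis set: from B3LYP-D3(BJ)/def2-SVP to ωB97X-D/def2-TZVP//B3LYP-D3(BJ)/def2-SVP the barrier, counted from the complex of the two partners, rises by 2.1 kcal/mol; both barriers are in electronic energy in the gas phase.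

That settles the shifts. I turn to the barriers themselves, in the same order. In the calculation, the barrier in electronic energy above the complex of the two partners in the gas phase, always with the saddle point and the minima on both sides as optimised at B3LYP-D3(BJ)/def2-SVP, comes to 9.0 kcal/mol at B3LYP-D3(BJ)/def2-SVP, 10.1 kcal/mol at M06-2X/6-31G(d), 11.3 kcal/mol at M06-2X/def2-TZVP, 5.3 kcal/mol at PBE0-D3(BJ)/def2-TZVP, 10.9 kcal/mol at ωB97X-D/6-311+G(d,p) and 11.1 kcal/mol at ωB97X-D/def2-TZVP.

One question remains for me. What lies between the two ends of the path?

I begin with the level of the geometry, where the calculation has a -67.6 kcal/mol reaction energy in electronic energy between the minima at the two ends of the path at B3LYP-D3(BJ)/def2-SVP in the gas phase.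

The next two entries on my list are a -70.6 kcal/mol reaction energy in electronic energy between the minima at the two ends of the path at M06-2X/6-31G(d)//B3LYP-D3(BJ)/def2-SVP in the gas phase and a -65.4 kcal/mol reaction energy in electronic energy between the minima at the two ends of the path at M06-2X/def2-TZVP//B3LYP-D3(BJ)/def2-SVP in the gas phase.

Then I write down a -75.1 kcal/mol reaction energy in electronic energy between the minima at the two ends of the path at PBE0-D3(BJ)/def2-TZVP//B3LYP-D3(BJ)/def2-SVP in the gas phase.

My list closes with a -71.5 kcal/mol reaction energy in electronic energy between the minima at the two ends of the path at ωB97X-D/6-311+G(d,p)//B3LYP-D3(BJ)/def2-SVP in the gas phase and a -70.7 kcal/mol reaction energy in electronic energy between the minima at the two ends of the path at ωB97X-D/def2-TZVP//B3LYP-D3(BJ)/def2-SVP in the gas phase.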